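Which groups sit on the reacting atoms of `C[CH:9](O)[C:7](N)(ON)[OH:6]`? C7 is a saturated carbon with no hydrogen on it. It bears an amino group, an aminooxy group joined through its oxygen, and the hydroxyl group whose oxygen is O6 and whose hydrogen is H6. Its fourth bond goes to C9. C9 is the neighbouring carbon, and it bears a methyl group, a second hydroxyl group and one hydrogen. No atom carries a formal charge.

What does the step do to this molecule as drawn? The reaction is `C[CH:9](O)[C:7](N)(ON)[OH:6]>>NO[C:7](N)=[O:6].C[CH2:9]O`. One molecule gives two neutral products.

What is called its class here: steps of two public data sets, computed anew, whose bonds form, break and change in order between the same elements and in the same pattern as this one's.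

Which bonds are lost? Two bonds break. C9-C7 breaks, which parts the carbon skeleton between the two substituted carbons. H6-O6 breaks as well, which takes the hydrogen off the hydroxyl group on C7.

What is new in the products? C9-H6 forms, with H6 arriving on the carbon that has just parted from C7. C7-O6 rises to a double bond. The first product, `NO[C:7](N)=[O:6]`, has a carbonyl group at C7, which still bears its amino and aminooxy groups. The second product is ethanol, `C[CH2:9]O`, in which C9 now bears two hydrogens beside its methyl and hydroxyl groups.

Which atoms make up the saddle point's reacting core? C7, O6, H6 and C9 form a ring of four atoms at the transition state. The amino, aminooxy, methyl and hydroxyl groups on C7 and C9 stand outside that ring, and none of their bonds is on the list of changes.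

On geometries from B3LYP-D3(BJ)/def2-SVP throughout: electronic energies in the gas phase, with barriers from the minimum at the reactant end of the path.

This step's barrier is 64.9 kcal/mol at B3LYP/def2-SVP and 64.5 kcal/mol at B3LYP-D3(BJ)/def2-SVP: it moves by -0.4 kcal/mol.

Over 194 steps of the class, computed alike, that change has a median of 0.0 kcal/mol; its middle eight tenths run from -0.4 kcal/mol to +0.4 kcal/mol: this step lies at the lower edge of that span.

Between B3LYP/def2-SVP and B3LYP-D3(BJ)/def2-SVP the class's median move is small, 0.0 kcal/mol: on a next step of this class computed alike it is the allowance that counts: 0.4 kcal/mol around the barrier at B3LYP/def2-SVP with the median added, as in eight of ten or more of these steps.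

For this step the sum is 64.9 kcal/mol and the barrier at B3LYP-D3(BJ)/def2-SVP 64.5 kcal/mol: 0.4 kcal/mol apart, within the allowance; taken as it is, the barrier at B3LYP/def2-SVP misses that at B3LYP-D3(BJ)/def2-SVP by 0.4 kcal/mol; this step is one of the 194 steps counted.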